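Let us begin with what the forecaster could see, and what not. It saw the drawn structures, the list of bonds that change, and the method; it saw no number of the calculation. You are in the same position for a moment, so look at the molecules. Partner A is `C[OH:7]`, which bears H7 and O7, and partner B is `[H]/[N:6]=[CH:8]\[N:5]=[N:2]\[H]`, which bears N2, N5, N6 and C8. The whole step is `C[OH:7].[H]/[N:6]=[CH:8]\[N:5]=[N:2]\[H]>>C[O:7][NH:6]/[CH:8]=[N:5]\[NH2:2]`. Read it off the drawing: N6-O7 forms, N2-H7 forms, and O7-H7 breaks. In the drawing N6-C8 drops to a single bond. C8-N5 rises to a double bond. N2-N5 drops to a single bond. The reacting atoms O7, H7, N2, N5, C8 and N6 close a ring of six atoms at the transition state.

How did the forecaster get from there to a barrier? The forecaster reasoned that a new bond between nitrogen and oxygen is weak and would give back little energy. It reasoned that a neutral alcohol should be a poor nucleophile. The proton was expected to travel a long way to a weakly basic nitrogen with nothing to relay it. The forecaster thought that the conjugated chain could take up some of the developing charge, but that no strongly activating group would help. From these points the forecaster concluded what height the barrier should have.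

And the geometry? The forecaster pictured the nitrogen-oxygen contact as advanced yet still longer than in the product. The bond from oxygen to hydrogen was expected to be stretched only moderately. The forecaster assumed a reaction close to thermoneutral with balanced bond making and breaking, so that the transition state should lie centrally.

Now to the calculation, starting with the geometry of the saddle point. For the heavy-atom contact the optimised structure has an N6-O7 distance of 2.05 Å at the transition state. On that length, the forecast of 1.78 Å for N6-O7 is 0.27 Å shorter than the calculated value. What about the bond that lets the hydrogen go? The same structure shows an O7-H7 distance of 1.43 Å. The forecast of 1.12 Å for O7-H7 is 0.31 Å shorter than the calculated value.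

How far has each bond come? A word on the scale: by bond order is meant the Wiberg bond order in the IAO basis, at B3LYP-D3(BJ)/def2-SVP. On that scale N2-H7 has covered 70% of the way to its product bond order at the transition state, and O7-H7 has covered 71% of the way to its product bond order. For the third bond, N6-O7 has covered 39% of the way to its product bond order. You can also take the mean: on average the three forming and breaking bonds stand at 60% of their change in bond order. As to where the saddle point lies on the path, the blind forecast that the transition state would be central holds: this is a central transition state.

That leaves the energy, and you need the convention: energies are given in electronic energy at ωB97M-V/def2-TZVP//B3LYP-D3(BJ)/def2-SVP in the gas phase, unless something else is named, and a barrier is counted from the complex of the two partners. How high is the climb? The calculation finds a 47.0 kcal/mol barrier in electronic energy above the complex of the two partners at ωB97M-V/def2-TZVP//B3LYP-D3(BJ)/def2-SVP in the gas phase. Set against this number, the blind forecast of 36.0 kcal/mol for the barrier in electronic energy above the complex of the two partners at ωB97M-V/def2-TZVP//B3LYP-D3(BJ)/def2-SVP in the gas phase lies 11.0 kcal/mol under the calculated value.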